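The reactant end of the path holds the two molecules as drawn: `O=C1CC[N+:1](=[CH2:2])[N-:7]1.CC[C:3]#[C:5]C>>CC[C:3]1=[C:5](C)[CH2:2][N:1]2CCC(=O)[N:7]21`.

As drawn, from left to right, this step is a 1,3-dipolar cycloaddition of an azomethine imine to an alkyne.

One molecule is a five-membered ring. Its ring nitrogen N1 carries the formal positive charge and a double bond to the methylene carbon C2, which stands outside the ring. N1 is bonded directly to N7, which carries the formal negative charge, and N7 is bonded in turn to the carbonyl carbon of the ring. Two methylene groups link that carbonyl carbon back to N1. The other molecule is an open chain with one triple bond, C5-C3. C3 bears the ethyl group and C5 bears the methyl group.

Reading the two sides of the reaction, two bonds must form: C2-C5 and N7-C3. Each joins one end of the chain of atoms C2, N1, N7 to one carbon of the triple bond. C2 is joined to C5, the carbon with the methyl group, and N7 is joined to C3, the carbon with the ethyl group. C2-N1 drops to a single bond, and C2 becomes a ring methylene between N1 and C5. C5-C3 is triple on the left of the arrow and double on the right. N1 ends up bonded to three atoms, and the formal charges on N1 and N7 are gone from the drawn product. That product holds two five-membered rings sharing the nitrogen-nitrogen bond.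

For the numbers to come, unless something else is named, an energy here is an electronic energy at B3LYP-D3(BJ)/def2-SVP in the gas phase and a barrier is counted from the complex of the two partners. In the same way, the bond orders are of Wiberg's kind, in the IAO basis and the charges are IAO charges. The path has a single stage.

The pairs to look at are C2 with C5 and N7 with C3. How far apart do these atoms stand near the start of the stretch, and what is the energy there? In the calculation, at 3% of the stretch of the path in which the bonds change, the electronic energy at B3LYP-D3(BJ)/def2-SVP in the gas phase is 8.4 kcal/mol above the complex of the two partners, with C2-C5 at 2.66 Å (bond order 0.06), N7-C3 at 2.64 Å (0.05).

Where on the path does the transition state lie? Along the computed path, the transition state comes at 34% of the stretch of the path in which the bonds change.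

How high does the transition state stand? The climb comes out as a barrier of 15.1 kcal/mol above the complex of the two partners, in electronic energy at B3LYP-D3(BJ)/def2-SVP in the gas phase, set beside a barrier of 18.1 kcal/mol above the complex of the two partners, in electronic energy at ωB97M-V/def2-TZVP//B3LYP-D3(BJ)/def2-SVP in the gas phase.

How far have the forming bonds changed at the transition state? At the transition state the two forming bonds stand, on average, at 28% of their change in bond order; under 40% counts as early and over 60% as late, so it is early; the per cent of the stretch measures something else, the place on the way.

Beyond the transition state the same four atoms remain the ones to watch: C2 and C5, N7 and C3. How do these two pairs stand near the close of the stretch? On the computed path, at 98% of the stretch of the path in which the bonds change, the electronic energy at B3LYP-D3(BJ)/def2-SVP in the gas phase is 30.9 kcal/mol below the complex of the two partners, with C2-C5 at 1.53 Å (bond order 0.98), N7-C3 at 1.53 Å (0.96). The point at 98% of that stretch is not the path's end: its energy stands 18.2 kcal/mol above the minimum at the product end of the path. The calculation gives a reaction energy that comes to -49.1 kcal/mol between the minima at the two ends of the path, in electronic energy at B3LYP-D3(BJ)/def2-SVP in the gas phase.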